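`C1CC1[N+:7](=[CH2:2])[O-:5].CC/[CH:8]=[CH:6]/C=O>>CC[C@@H:8]1[CH2:2][N:7](C2CC2)[O:5][C@H:6]1C=O`

`c1ccc([N+:7](=[CH2:2])[O-:5])cc1.CC/[CH:8]=[CH:6]/C=O>>CC[C@H:8]1[CH2:2][N:7](c2ccccc2)[O:5][C@@H:6]1C=O`

The two reactions shown share their class: either one, taken from left to right as drawn, is a 1,3-dipolar cycloaddition of a nitrone to an alkene.

The single change between the two structures is the group on N7: cyclopropyl in the cyclopropyl member, phenyl in the phenyl member. On the left-hand side of either reaction stand two separate molecules. One is the nitrone, where C2 is a methylene end, double-bonded to N7; N7 carries a positive charge and a single bond to O5, and O5 carries a negative charge. The other is the alkene, with C8 double-bonded to C6, an ethyl group on C8 and a formyl group on C6. On the right-hand side stands one molecule, a five-membered ring of C2, N7, O5, C6 and C8 in that order. Two bonds form, the same two in both members: C2-C8 joins the methylene end of the nitrone to the alkene carbon with the ethyl group, and O5-C6 joins the nitrone oxygen to the alkene carbon with the formyl group. C2-N7 drops to a single bond and C8-C6 drops to a single bond. The charges on N7 and O5 are gone from the drawing. The changed group sits directly on N7, an atom whose bonds change, on both sides: on the left on the middle atom of the nitrone, and on the right on the ring nitrogen, in each case with C2 and O5 as its neighbours across N7.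

The level B3LYP-D3(BJ)/def2-SVP and the gas phase are common to the four reaction energies; for both members the reaction energy is taken between the separate, relaxed molecules of the two sides, right-hand side less left-hand side; lower means more negative or less positive, and a lower member is named only where the two differ by more than 1.0 kcal/mol; the structures of reactants and products were optimised once, at B3LYP-D3(BJ)/def2-SVP, and their harmonic frequencies come from that level too; in the free energies the temperature is 298.15 K and each molecule is an ideal gas at 1 atm; where two molecules become one, the free motion of two is traded for vibration in one, and the entropy so lost puts the reaction energy in free energy above the electronic one. In electronic energy, -26.1 kcal/mol is computed as the reaction energy of the cyclopropyl member, -31.3 kcal/mol as that of the phenyl member; the two differ by 5.2 kcal/mol, with the phenyl member the lower. In free energy the cyclopropyl member shows a reaction energy of -9.5 kcal/mol, the phenyl member one of -14.4 kcal/mol; the phenyl member's reaction energy is the lower of the two, by 4.9 kcal/mol. The phenyl member's reaction energy less the cyclopropyl member's equals the energy of an exchange on paper, in which the phenyl member's reaction runs forwards and the cyclopropyl member's backwards. From electronic energy to free energy, +16.6 kcal/mol is the shift of the cyclopropyl member's reaction energy and +16.9 kcal/mol that of the phenyl member's; the difference between the two changes by 0.3 kcal/mol, from -5.2 kcal/mol to -4.9 kcal/mol. Within the class (286 counted pairs from 353 reactions), by size, reaction energies shift by 17.5 kcal/mol in the median and differences change by 0.5 kcal/mol; eight in ten differences change by no more than 1.0 kcal/mol; for the 195 pairs that can be ranked in electronic energy, the ranking in free energy is the same in 174, reversed in none and too close to call in 21; this pair is part of that count. Given a further pair from this class, take the difference as it stands in electronic energy and use that value in free energy: eight pairs out of ten stay within 1.0 kcal/mol; in 174 of the 195 ranked pairs the lower member stays the same; single reaction energies are shifted at least twice as much, 17.5 kcal/mol against 0.5 kcal/mol in the median; whether the harmonic treatment is right in itself, these counts do not say. The rule, applied to this pair, misses by 0.3 kcal/mol, within the 1.0 kcal/mol allowed; the ranking is the same both times: the phenyl member lies lower in electronic energy and in free energy.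

How often such an estimate holds was counted on some computed cases of the class; for further cases it may hold less often.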